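`N[C:4]1=[N:8][CH2:6][C:1](=O)[N:3]=[CH:5]1`

Six atoms carry every change here: C1, N3, C5, C4, N8 and C6, which are the ring of `N[C:4]1=[N:8][CH2:6][C:1](=O)[N:3]=[CH:5]1` itself and also the ring of six reacting atoms at the transition state. One bond, C6-C1, breaks. As drawn, C6-N8 rises to a double bond, C4-N8 drops to a single bond, C4-C5 rises to a double bond, C5-N3 drops to a single bond, and C1-N3 rises to a double bond. What is left is the open chain `C=N/C(N)=C\N=C=O`.

What has to be known before anything is said about time? How high is the barrier, in which kind of energy, and counted from where? On the convention, what follows is free energy (low modes after Grimme, 1 M) at ωB97M-V/def2-TZVP on geometries from B3LYP-D3(BJ)/def2-SVP in the gas phase wherever nothing else is named, with each barrier counted from the minimum at the reactant end of the path. For the ring opening the calculation finds a barrier of 37.5 kcal/mol in free energy (low modes after Grimme, 1 M) above the minimum at the reactant end of the path at ωB97M-V/def2-TZVP//B3LYP-D3(BJ)/def2-SVP in the gas phase.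

What do the next two quantities mean? A rate constant here is what transition state theory returns for such a barrier at one stated temperature, for the gas phase. A half-life is the time after which half of the starting molecules are left at that rate constant.

How quick is the opening, then? Transition state theory yields an Eyring rate constant of 4.3 x 10^-11 s-1 at 353 K (80 °C), from the free energy (low modes after Grimme, 1 M) barrier carried to that temperature, and with it a half-life of 514.3 y at 353 K (80 °C), from the free energy (low modes after Grimme, 1 M) barrier carried to that temperature. Such a time spans many human lifetimes. At the second temperature the result is an Eyring rate constant of 1.1 x 10^-8 s-1 at 393 K (120 °C), from the free energy (low modes after Grimme, 1 M) barrier carried to that temperature, which comes to a half-life of 2.0 y at 393 K (120 °C), from the free energy (low modes after Grimme, 1 M) barrier carried to that temperature. That is a time counted in years.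

How firmly do these figures stand? None of these times is sharper than the barrier behind it, and a barrier at this level may be off by 3 to 5 kcal/mol, which at room temperature is a factor of about 160 to 4,600 in rate.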